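Before trusting any barrier, look at what the drawing itself says. In `N#Cc1cccc(/[CH:7]=[CH:8]/[CH2:3][O:6][CH:5]=[CH2:9])c1` the reacting atoms form an open chain: C7, C8, C3, O6, C5, C9. C7 carries the benzene ring, which bears a cyano group at the position meta to C7. C7 and C8 share a double bond, C3 is a methylene group bonded to O6, and O6 holds the vinyl group made of C5 and the terminal methylene C9. The product `N#Cc1cccc([C@H:7]([CH2:9][CH:5]=[O:6])[CH:8]=[CH2:3])c1` tells which bonds must change. C9-C7 forms. O6-C3 breaks. C5-O6 rises to a double bond and gives the aldehyde, and C3-C8 rises to a double bond and gives a terminal vinyl group. C9-C5 drops to a single bond, and C8-C7 drops to a single bond. C7 ends with four different neighbours, so it becomes a stereocentre that still carries the aryl ring.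

What shape does the saddle point take? In the optimised structure the reacting atoms form a ring of six atoms, a boat.

How high is that saddle point, and counted from where? A convention has to be fixed before any energy means anything: the level is B3LYP-D3(BJ)/def2-SVP in the gas phase and the energies are given in electronic energy, unless something else is named; a barrier is counted from the reactant at its lowest located minimum. At the geometry's own level the step has a barrier of 32.1 kcal/mol in electronic energy above the reactant at its lowest located minimum at B3LYP-D3(BJ)/def2-SVP in the gas phase. What lies on the far side? The computed balance is a -12.1 kcal/mol reaction energy in electronic energy between the separate, relaxed molecules of the two sides at B3LYP-D3(BJ)/def2-SVP in the gas phase.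

A sceptic now asks how much of this belongs to the molecule and how much to the level. What does a single point with the other basis set give for the barrier? The answer is a barrier of 29.9 kcal/mol in electronic energy above the reactant at its lowest located minimum at B3LYP-D3(BJ)/def2-TZVP//B3LYP-D3(BJ)/def2-SVP in the gas phase. As for the shift, set against B3LYP-D3(BJ)/def2-SVP, B3LYP-D3(BJ)/def2-TZVP//B3LYP-D3(BJ)/def2-SVP lowers the barrier, counted from the reactant at its lowest located minimum, by 2.2 kcal/mol, both in electronic energy in the gas phase. For the product side this level yields a -11.6 kcal/mol reaction energy in electronic energy between the separate, relaxed molecules of the two sides at B3LYP-D3(BJ)/def2-TZVP//B3LYP-D3(BJ)/def2-SVP in the gas phase.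

What do the two remaining levels say? One of them returns a barrier of 40.5 kcal/mol in electronic energy above the reactant at its lowest located minimum at M06-2X/6-31G(d)//B3LYP-D3(BJ)/def2-SVP in the gas phase. Measured against the starting value, set against B3LYP-D3(BJ)/def2-SVP, M06-2X/6-31G(d)//B3LYP-D3(BJ)/def2-SVP raises the barrier, counted from the reactant at its lowest located minimum, by 8.5 kcal/mol, both in electronic energy in the gas phase. Its balance between the two sides is a -12.7 kcal/mol reaction energy in electronic energy between the separate, relaxed molecules of the two sides at M06-2X/6-31G(d)//B3LYP-D3(BJ)/def2-SVP in the gas phase.

The final single point gives a barrier of 40.4 kcal/mol in electronic energy above the reactant at its lowest located minimum at M06-2X/def2-TZVP//B3LYP-D3(BJ)/def2-SVP in the gas phase. Here, set against B3LYP-D3(BJ)/def2-SVP, M06-2X/def2-TZVP//B3LYP-D3(BJ)/def2-SVP raises the barrier, counted from the reactant at its lowest located minimum, by 8.4 kcal/mol, both in electronic energy in the gas phase. And how does the step end at this level? With a -10.9 kcal/mol reaction energy in electronic energy between the separate, relaxed molecules of the two sides at M06-2X/def2-TZVP//B3LYP-D3(BJ)/def2-SVP in the gas phase.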